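`Fc1ccc(-c2n[c:2]([NH:5][C:7]([c:1]3ccc(Nc4ccncn4)c[cH:6]3)=[O:3])co2)cc1C(F)(F)F`

We begin at one end of the board with a benzene ring whose neighbouring carbons bear fluorine and a trifluoromethyl group. That ring is bonded directly to an oxazole ring, at the carbon between the ring oxygen and the ring nitrogen. The oxazole carbon C2, beside the ring nitrogen, carries an amide that leads to a second benzene ring, and opposite C1 on that ring an amine nitrogen joins a pyrimidine ring. Here is the whole chain: `Fc1ccc(-c2n[c:2]([NH:5][C:7]([c:1]3ccc(Nc4ccncn4)c[cH:6]3)=[O:3])co2)cc1C(F)(F)F`.

OrbMol v2 (a neural network potential) produced both geometries and energies. We put our finger on C7-N5, the moving part. The step is a turn around the carbon-nitrogen bond of an N-aryl amide. On C7 we find O3 and the benzene ring through C1; on N5 we find H5 and the oxazole ring through C2. The pyrimidine ring and the fluorinated ring lie out at the two ends of the chain. Both ends of the motion carry the same drawing, with every bond kept.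

The drawing leaves questions open. Which atom sits beside O3 at each end? How far does C7-N5 stretch on the way through? Does N5 stay flat? Does the ring on C1 stay in line with the carbonyl? Does the oxazole ride along? How high is the climb?

We take the sides first. C2 and H5 trade places: C2 is on the side of O3 before the turn, H5 after the turn. Before the turn the torsion angle O3-C7-N5-C2 is about 0°, at the saddle point -58°, after the turn about -155°. At the saddle point the torsion O3-C7-N5-H5 comes to 67°; it is about -170° before the turn and about 0° after the turn. At the saddle point both groups on N5 lean toward O3, one on each face of the carbonyl plane.

Now we turn to the bonds around the amide. At the transition state C7-N5 comes to 1.46 Å; it is 1.37 Å before the turn and 1.39 Å after the turn. C7-O3 runs from 1.22 Å before the turn to 1.20 Å in the transition structure and to 1.21 Å after the turn. C7-C1 runs from 1.49 Å before the turn to 1.48 Å in the transition structure and to 1.49 Å after the turn. The angle sum at N5 moves from 359° through about 335° at the transition state to 355°.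

Then we look out along the chain at both rings. The departure from flat about C7-C1 is about 20° before the turn, about 5° in the transition structure and about 35° after the turn. The group joined through N5-C2 turns as well.

We move to the energies and write the conditions beside them. Numbers mean gas-phase electronic energy, measured from the starting form. We write down a barrier of 16.9 kcal/mol. The path began from a single starting conformer. The second minimum sits 6.4 kcal/mol above the first. The board also carries 10.5 kcal/mol for the reverse step. OrbMol v2 was built to copy ωB97M-V with def2-TZVPD. We box these values and step back from the drawing. Just one of the two paths over the top was computed.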